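The methyl member is `C[C:8]#[N+:3][O-:5].C[C:7]1=[CH:6]C1>>C[C:8]1=[N:3][O:5][C@H:6]2C[C@@:7]12C`, and the hydrogen member is `[CH:8]#[N+:3][O-:5].C[C:7]1=[CH:6]C1>>C[C@@:7]12C[C@@H:6]1[O:5][N:3]=[CH:8]2`.

Taken from left to right as drawn, the one reaction is a 1,3-dipolar cycloaddition of a nitrile oxide to an alkene and so is the other.

Both reactions share their alkene: a three-membered carbon ring with a double bond C7-C6 and a methyl group on C7. Each left-hand side pairs that molecule with a nitrile oxide, the chain of C8, N3 and O5, with a triple bond C8-N3, a positive charge on N3 and a negative charge on O5. Each right-hand side is one neutral molecule, in which a five-membered ring of C8, N3, O5, C6 and C7 shares the C7-C6 bond with the three-membered ring. The new bonds, in both members, are C8-C7 and O5-C6. Gone are the double bond C7-C6, now single, and the triple bond C8-N3, now double, along with both formal charges. The one changed group stands on C8: a methyl group in the methyl member, a hydrogen in the hydrogen member. On each side it sits directly on that atom, whose bonds change.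

Gas phase and electronic energy are common to the four reaction energies; reactants and products keep the structures optimised at B3LYP-D3(BJ)/def2-SVP, at whichever level their energy is computed; two reaction energies within 1.0 kcal/mol of each other are too close to call; otherwise the more negative one is named as the lower; a reaction energy is, for both members, the difference between the separate, relaxed molecules of the two sides, left-hand side subtracted from right-hand side.

At B3LYP/def2-SVP, -58.9 kcal/mol is computed as the reaction energy of the methyl member, -60.7 kcal/mol as that of the hydrogen member; the two differ by 1.8 kcal/mol, with the hydrogen member the lower.

At B3LYP-D3(BJ)/def2-SVP the methyl member shows a reaction energy of -65.2 kcal/mol, the hydrogen member one of -65.5 kcal/mol, 0.3 kcal/mol from each other: no lower member is named.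

Run the hydrogen member's reaction forwards and the methyl member's backwards, on paper: the energy of that exchange is the hydrogen member's reaction energy less the methyl member's.

Between B3LYP/def2-SVP and B3LYP-D3(BJ)/def2-SVP the shifts in reaction energy are -6.3 kcal/mol for the methyl member, -4.8 kcal/mol for the hydrogen member; that takes the difference from -1.8 kcal/mol to -0.3 kcal/mol: a change of 1.5 kcal/mol.

For 865 pairs from 961 reactions of the class, a pair's difference changes by a median of 0.6 kcal/mol, against 7.4 kcal/mol for a reaction energy alone, both as sizes; in eight pairs out of ten the change is 1.3 kcal/mol or less; of 597 pairs with a lower member at B3LYP/def2-SVP, that member is still the lower at B3LYP-D3(BJ)/def2-SVP in 528, the other one in 8, and the call is too close in 61; that count includes this pair.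

On a further pair from this class, the difference at B3LYP/def2-SVP is kept as the estimate at B3LYP-D3(BJ)/def2-SVP, with 1.3 kcal/mol either way covering eight cases out of ten; of the 597 ranked pairs the ranking survives in 528; the 0.6 kcal/mol of a difference compares with 7.4 kcal/mol for a reaction energy on its own: at least double; the accuracy of either level is not what these counts test.

Carried over unchanged, this pair's difference would be off by 1.5 kcal/mol, outside the 1.3 kcal/mol allowed; and a ranking is possible at B3LYP/def2-SVP (the hydrogen member lower) but not at B3LYP-D3(BJ)/def2-SVP.

How often such an estimate holds was counted on some computed cases of the class; for further cases it may hold less often.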